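What does this step do at its atoms, and how far apart do two calculations put its barrier? Start with the groups on the reacting atoms, as drawn in `C/[N+:6]([CH2-:1])=[CH:5]/C#N.FC(F)(F)[C:2]#[CH:4]>>C[N:6]1[CH2:1][CH:4]=[C:2](C(F)(F)F)[C@@H:5]1C#N`. As drawn, from left to right, this step is a 1,3-dipolar cycloaddition of an azomethine ylide to an alkyne.

Take the ylide. Its nitrogen, N6, carries the positive charge and a methyl group, and two carbons are attached to it. C1 is a methylene end with the negative charge and two hydrogens. C5 stands on N6 through a double bond and carries one hydrogen and the cyano group. The two carbon ends of the ylide differ in that way: two hydrogens on one, a hydrogen and a cyano group on the other. The alkyne is a terminal one. C4 is its end carbon and bears a hydrogen. C2 is the inner alkyne carbon and bears the trifluoromethyl group.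

The drawing pairs these ends in one way. C5, with its cyano group, meets C2, with its trifluoromethyl group, and C5-C2 forms. C1 meets C4, the carbon with the hydrogen, and C1-C4 forms. The triple bond C2-C4 drops to a double bond, and the double bond C5-N6 drops to a single bond.

What is new in the product is a five-membered ring of N6, C1, C4, C2 and C5, with no formal charge left on N6 or C1. C5 is now a stereocentre holding the cyano group and one hydrogen, and the ring double bond carries the trifluoromethyl group at C2.

Geometries from B3LYP-D3(BJ)/def2-SVP; on them electronic energies in the gas phase, barriers from the complex of the two partners. From the separated molecules this step's barrier at B3LYP-D3(BJ)/def2-SVP reads -4.1 kcal/mol: the minus sign means that the saddle point lies below them; they first bind to a complex 7.3 kcal/mol below them, and from that complex the barriers here are counted. The depth of the complex is no sharp number here: in a double-zeta basis close partners borrow each other's basis functions, and that lowers both the complex and the transition state by a few kcal/mol against the separated molecules. From B3LYP-D3(BJ)/def2-SVP to ωB97M-V/def2-TZVP this step's barrier goes from 3.2 kcal/mol to 3.8 kcal/mol: by +0.6 kcal/mol. Its class, 137 steps computed alike, has a median of +1.1 kcal/mol for that change, with eight of ten from 0.0 kcal/mol to +1.7 kcal/mol: this step lies inside that span. What to allow for on a next step of this class computed alike: 1.1 kcal/mol around the barrier at B3LYP-D3(BJ)/def2-SVP with the class's median added, as in eight of ten or more of these steps. On this step itself 3.2 kcal/mol with the median added gives 4.3 kcal/mol, 0.5 kcal/mol from the 3.8 kcal/mol at ωB97M-V/def2-TZVP: within that allowance; with nothing added the two barriers lie 0.6 kcal/mol apart; this step is one of the 137 steps counted.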